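`CS/[CH:4]=[CH:2]/[CH:7]=[CH2:6].C/[CH:8]=[CH:1]/C=O`

Notes to self, start with the ring: at the saddle point the reacting atoms form a ring of six, C4, C2, C7, C6, C1 and C8, and all the bond changes of this step sit in it. The step as drawn is `CS/[CH:4]=[CH:2]/[CH:7]=[CH2:6].C/[CH:8]=[CH:1]/C=O>>CS[C@@H:4]1[CH:2]=[CH:7][CH2:6][C@@H:1](C=O)[C@@H:8]1C`. As drawn, from left to right, this step is a Diels-Alder reaction.

Reading the structures: in the diene, C4 carries the methylthio group and C6 is the bare methylene end. In the other partner, C8 carries the methyl group and C1 the formyl group. C6-C1 forms, and C4-C8 forms. C6-C7, C2-C4 and C1-C8 each drop to a single bond, and C7-C2 rises to a double bond. The product is a six-membered carbocycle with its one ring double bond between C2 and C7, and with the methylthio, methyl and formyl groups on three neighbouring ring carbons. The saddle point I am dealing with is the exo one, with the formyl group s-cis to the reacting C1-C8 double bond.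

The saddle point and the minima on both sides were optimised at B3LYP-D3(BJ)/def2-SVP, and each other level here is a single point on those geometries. Two questions to keep open: how high is this saddle point, and how far does the number differ from level to level? What about the reaction energy?

What follows is electronic energy at B3LYP-D3(BJ)/def2-SVP in the gas phase, with each barrier counted from the separated molecules, wherever nothing else is named. On the geometry's own footing, the calculation finds a barrier that comes to 11.4 kcal/mol above the separated molecules, in electronic energy at B3LYP-D3(BJ)/def2-SVP in the gas phase. For the whole step, the same footing gives a -37.9 kcal/mol reaction energy between the separate, relaxed molecules of the two sides, in electronic energy at B3LYP-D3(BJ)/def2-SVP in the gas phase.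

Now the two single-point levels, beginning with the one whose name stays nearest to the geometry's own. This single point yields a barrier that comes to 24.4 kcal/mol above the separated molecules, in electronic energy at B3LYP/6-31G(d)//B3LYP-D3(BJ)/def2-SVP in the gas phase. The step itself carries a -25.4 kcal/mol reaction energy between the separate, relaxed molecules of the two sides, in electronic energy at B3LYP/6-31G(d)//B3LYP-D3(BJ)/def2-SVP in the gas phase. As for the shift, in electronic energy in the gas phase, the change from B3LYP-D3(BJ)/def2-SVP to B3LYP/6-31G(d)//B3LYP-D3(BJ)/def2-SVP raises the barrier, counted from the separated molecules, by 13.0 kcal/mol.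

Then the remaining level, with another functional name and another basis set name. Here the saddle point stands at a barrier that comes to 18.2 kcal/mol above the separated molecules, in electronic energy at ωB97X-D/6-311+G(d,p)//B3LYP-D3(BJ)/def2-SVP in the gas phase. The two sides of the reaction are separated by a -40.5 kcal/mol reaction energy between the separate, relaxed molecules of the two sides, in electronic energy at ωB97X-D/6-311+G(d,p)//B3LYP-D3(BJ)/def2-SVP in the gas phase. The shift for this one: in electronic energy in the gas phase, the change from B3LYP-D3(BJ)/def2-SVP to ωB97X-D/6-311+G(d,p)//B3LYP-D3(BJ)/def2-SVP raises the barrier, counted from the separated molecules, by 6.8 kcal/mol.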